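Before any calculation, a forecaster could see the structures of both sides, the bonds that change, the level and the medium; every computed number stayed hidden from it. The step is `c1cccc(c1)-c1ccc(CNC(c2[c:4](c(cc(C)n2C)=O)[O-:6])=O)cc1.C([CH2:5][Br:8])=C>>c1cc(ccc1)-c1ccc(CNC(=O)c2[c:4](c(cc(C)n2C)=O)[O:6][CH2:5]C=C)cc1.[Br-:8]`. The drawing shows a halide displacement at carbon by an aryloxide. The substrate carries its formal negative charge on O6, which is bonded to the ring carbon C4. The allyl bromide holds Br8 on its methylene carbon C5. O6-C5 forms and C5-Br8 breaks.

The forecaster pictured a single step, with O6 attacking C5 from behind and expelling bromide. It reasoned, mistakenly, that the charge on O6 would spread through the ring into the ring carbonyl, which is in fact cross-conjugated and cannot take that charge by resonance. The forecaster thought that the adjacent amide carbonyl oxygen would share that charge too. It concluded that O6 should be a weak, stabilized nucleophile. The vinyl π system should stabilize the five-coordinate carbon, and bromide should be a good leaving group. The forecaster assumed that the free energy would change little between the bound pair and the saddle point. From these effects the forecaster inferred a value for the barrier. The step should be moderately exothermic, since a carbon-oxygen bond would replace a carbon-bromine bond. The stabilized anion should reduce that driving force. The forecaster concluded that the transition state should be somewhat early to central. It guessed a stretched C5-Br8 length and a forming O6-C5 length from that position.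

Both geometries and energies are those of OrbMol v2, which is a neural network potential. Throughout, gas-phase free energy (low modes after Grimme, 298 K, 1 atm) is meant, measured from the complex of the two partners, unless said otherwise. For this step the computation shows a 16.4 kcal/mol barrier. The blind guess of 15.0 kcal/mol for the barrier lay 1.4 kcal/mol too low. The barrier is that of one starting conformer.

GFN2-xTB yielded charges and Wiberg bond orders. Turning to the carbon-bromine bond, the calculation places a C5-Br8 distance of 1.98 Å at the reactant end beside a C5-Br8 length of 2.57 Å at the saddle point. The forecast of 2.36 Å for C5-Br8 proved 0.21 Å too short. The computed bonding there amounts to a bond order of 0.39 for C5-Br8, and the ring side shows a bond order of 1.30 for C4-O6. On the charges, the substrate has given up charge at the transition state, and the allyl bromide has taken up charge at the saddle point.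

The new bond carries a bond order of 0.33 for O6-C5 in the transition structure. Its length appears as an O6-C5 distance of 1.45 Å at the path's product end, set beside O6-C5 of length 1.98 Å at the transition state. The guess of 2.03 Å for O6-C5 was 0.05 Å too long. The potential approximates ωB97M-V/def2-TZVPD.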